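Start with the drawn structure, `CC1([CH2:2][CH2:5][NH2:8])CO1`. A three-membered ring ether carries, on its quaternary carbon, a methyl group and a two-carbon chain that ends in a primary amine. C2 is the methylene next to the ring. C5 is the methylene beyond it, and it holds H5 and the nitrogen N8. The oxygen ring appears unchanged on both sides of the arrow, so the chemistry is confined to the side chain.

The products are `[NH2+:8]=[CH-:5]` and `CC1([CH3:2])CO1`. To get there, the chain is cut between its two carbons: C2-C5 breaks. The hydrogen changes its carbon in the same step: C5-H5 breaks and C2-H5 forms. That turns C2 into a second methyl group on the ring ether. What leaves is a one-carbon fragment, drawn with a negative formal charge on C5 and a positive one on N8, and with a double bond between them where the reactant has a single bond; C5-N8 rises to a double bond. At the saddle point C2, H5 and C5 make up a three-membered ring of reacting atoms, and the C5-N8 bond lies outside that ring.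

For a chemist who only wants to know whether such a fragmentation is within reach, the questions are plain. How high is the climb to that saddle point? How much energy does the product pair cost against the starting amine? And how does the answer depend on the level named beside the number?

A convention is needed for the energies: barriers are counted from the minimum at the reactant end of the path; unless something else is named they are given in electronic energy, in the gas phase, at B3LYP-D3(BJ)/def2-SVP. The saddle point and the minima on both sides of it were optimised there, and every other level is a single point on those geometries. The optimisation level itself yields a 72.3 kcal/mol barrier in electronic energy above the minimum at the reactant end of the path at B3LYP-D3(BJ)/def2-SVP in the gas phase. For the product pair it comes to a reaction energy of 48.3 kcal/mol in electronic energy between the minima at the two ends of the path at B3LYP-D3(BJ)/def2-SVP in the gas phase.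

The closest relative by name comes next, and it returns a 72.5 kcal/mol barrier in electronic energy above the minimum at the reactant end of the path at B3LYP/def2-SVP//B3LYP-D3(BJ)/def2-SVP in the gas phase. As for the shift, going from B3LYP-D3(BJ)/def2-SVP to B3LYP/def2-SVP//B3LYP-D3(BJ)/def2-SVP, in electronic energy in the gas phase, moves the barrier, counted from the minimum at the reactant end of the path, by 0.3 kcal/mol, which counts as about the same. The product side here shows a reaction energy of 46.6 kcal/mol in electronic energy between the minima at the two ends of the path at B3LYP/def2-SVP//B3LYP-D3(BJ)/def2-SVP in the gas phase.

Then come the two levels with the other basis set. One of them puts the step at a 79.3 kcal/mol barrier in electronic energy above the minimum at the reactant end of the path at M06-2X/def2-TZVP//B3LYP-D3(BJ)/def2-SVP in the gas phase. Against the starting point, going from B3LYP-D3(BJ)/def2-SVP to M06-2X/def2-TZVP//B3LYP-D3(BJ)/def2-SVP, in electronic energy in the gas phase, raises the barrier, counted from the minimum at the reactant end of the path, by 7.0 kcal/mol. Its value for the products is a reaction energy of 49.3 kcal/mol in electronic energy between the minima at the two ends of the path at M06-2X/def2-TZVP//B3LYP-D3(BJ)/def2-SVP in the gas phase.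

The remaining level assigns the step a 79.3 kcal/mol barrier in electronic energy above the minimum at the reactant end of the path at ωB97M-V/def2-TZVP//B3LYP-D3(BJ)/def2-SVP in the gas phase. With it goes a reaction energy of 47.5 kcal/mol in electronic energy between the minima at the two ends of the path at ωB97M-V/def2-TZVP//B3LYP-D3(BJ)/def2-SVP in the gas phase. For this last pairing, going from B3LYP-D3(BJ)/def2-SVP to ωB97M-V/def2-TZVP//B3LYP-D3(BJ)/def2-SVP, in electronic energy in the gas phase, raises the barrier, counted from the minimum at the reactant end of the path, by 7.0 kcal/mol.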